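`CCO[C@@H:3]1[C:9](=O)[CH:2]=[C:8]1OC`

Study notes, one step, one small ring.

Reading the left-hand structure atom by atom: the ring has four members, C3, C9, C2 and C8. C3 carries an ethoxy group and one hydrogen, and it is the one stereocentre drawn. Its ring neighbours are C9 and C8. C9 is the carbonyl carbon, joined to C3 on one side and to C2 on the other. C2 carries one hydrogen and is double-bonded to C8. C8 carries a methoxy group and closes the ring back to C3. So both oxygen substituents sit on reacting atoms, the ethoxy group on the carbon next to the carbonyl and the methoxy group on the far alkene carbon.

The step as drawn: `CCO[C@@H:3]1[C:9](=O)[CH:2]=[C:8]1OC>>CCO/[CH:3]=[C:8](/OC)[CH:2]=[C:9]=O`.

As drawn, from left to right, this step is an electrocyclic ring opening of a cyclobutenone to a vinylketene.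

Reading across the arrow: C9-C3 breaks, and the ring is gone. The right-hand structure is an open chain running C3, C8, C2, C9, with the ethoxy group still on C3 and the methoxy group still on C8. C8-C3 rises to a double bond. C2-C8 drops to a single bond. C9-C2 rises to a double bond, and C9 now ends the chain with its oxygen as a ketene.

Now the forecaster's reasoning from these structures. The forecaster pictured one concerted pericyclic event through one transition state, and it concluded that the path should run in one stage. The forecaster reasoned that the carbonyl at C9 would weaken the adjacent bond to C3. It thought the ethoxy group on C3 would stabilise the electron deficiency developing at that carbon. The methoxy group on C8 was thought by the forecaster to matter less at the transition state. The forecaster expected a barrier somewhat below that of a bare cyclobutenone. It reasoned that swapping a normal ketone for a ketene would leave the step close to thermoneutral, and it concluded that the transition state should be central.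

So there are three things to check along the path: how high is the barrier, where does the transition state lie, and how many stages are there?

Now the path itself. Barriers are counted from the minimum at the reactant end of the path; unless something else is named they are given in electronic energy, in the gas phase, at B3LYP-D3(BJ)/def2-SVP. By bond order is meant the Wiberg bond order in the IAO basis, by charge the IAO charge.

The bond to watch is the one in the ring between the ethoxy-bearing carbon and the carbonyl carbon. At 5% of the stretch of the path in which the bonds change the electronic energy at B3LYP-D3(BJ)/def2-SVP in the gas phase is 14.4 kcal/mol above the minimum at the reactant end of the path, with C9-C3 at 1.68 Å (bond order 0.81).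

Next, the saddle point. Where does it sit? The transition state lies at 57% of the stretch of the path in which the bonds change. For the breaking bond, C9-C3 reaches half of its change at 48% of that stretch.

How high is that saddle point? The climb comes out as a barrier in electronic energy above the minimum at the reactant end of the path at B3LYP-D3(BJ)/def2-SVP in the gas phase that comes to 30.7 kcal/mol. Beside it stands a barrier in electronic energy above the minimum at the reactant end of the path at ωB97M-V/def2-TZVP//B3LYP-D3(BJ)/def2-SVP in the gas phase that comes to 34.0 kcal/mol.

The blind forecast of 27.0 kcal/mol for the barrier in electronic energy above the minimum at the reactant end of the path at B3LYP-D3(BJ)/def2-SVP in the gas phase lies 3.7 kcal/mol under the calculated value.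

On the place of the saddle point, the blind forecast that the transition state would be central does not hold: judged by how far the bond changes have come, the transition state is late.

The forecast that the path would run in one stage holds: the path has a single stage.

Past the saddle point, the things to read are again the distance C9-C3 and its bond order. At 96% of the stretch of the path in which the bonds change the electronic energy at B3LYP-D3(BJ)/def2-SVP in the gas phase is 22.6 kcal/mol above the minimum at the reactant end of the path, with C9-C3 at 2.52 Å (bond order 0.11).

The point at 96% of that stretch is not the path's end: its energy stands 20.9 kcal/mol above the minimum at the product end of the path.

The step has a reaction energy in electronic energy between the minima at the two ends of the path at B3LYP-D3(BJ)/def2-SVP in the gas phase that comes to 1.7 kcal/mol.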